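The same two starting structures serve both paths, and the only thing to settle at the outset is which atom meets which. One partner is `CC(C)/[CH:5]=[S+:3]/[O-:6]`: C5 carries an isopropyl group and a double bond to S3, and S3 carries O6, with a formal positive charge on sulfur and a formal negative charge on oxygen. The other is `CC(=O)OC[C:1]#[C:7]C`: a triple bond joins C1 and C7, C1 carries the acetoxymethyl group, and C7 carries a methyl group. C5 and O6 are the two ends of a three-atom unit, and C1 and C7 are the two ends of the triple bond. Each end of one unit can bond to an end of the other, so a five-membered ring closes either way.

Path 1 is `CC(C)/[CH:5]=[S+:3]/[O-:6].CC(=O)OC[C:1]#[C:7]C>>CC(=O)OC[C:1]1=[C:7](C)[C@H:5](C(C)C)[S:3][O:6]1`. Here C5-C7 forms and O6-C1 forms, and oxygen ends up on the carbon with the acetoxymethyl group. Path 2 is `CC(C)/[CH:5]=[S+:3]/[O-:6].CC(=O)OC[C:1]#[C:7]C>>CC(=O)OC[C:1]1=[C:7](C)[O:6][S:3][C@@H:5]1C(C)C`. Here C5-C1 forms and O6-C7 forms, and oxygen ends up on the carbon with the methyl group. On both paths C5-S3 drops to a single bond, and C1-C7 ends as a double bond in the ring.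

What has to be known before anything can be said about this fork? How far have the new bonds come at each transition state? How high is each barrier, counted from a shared zero? Is the gap between the barriers large enough to mean anything? And what, if anything, sets the two transition states apart?

Start with the bonds, where a measure has to be fixed: by bond order is meant the Wiberg bond order in the IAO basis, by charge the IAO charge, at B3LYP-D3(BJ)/def2-SVP. At the transition state of path 1 the reacting atoms form a ring of five atoms, and in the calculation C5-C7 has made 34% of its change in bond order at the transition state of path 1, while O6-C1 has made 25% of its change in bond order. Path 2 also has a ring of five reacting atoms at its transition state, and there C5-C1 has made 33% of its change in bond order at the transition state of path 2, while O6-C7 has made 25% of its change in bond order. Where does this place the saddle points along the way? The transition state is early in both paths.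

Heights come next, and they mean nothing until the convention behind them is plain. Barriers are counted from the separated molecules; unless something else is named they are given in electronic energy, in the gas phase, at ωB97M-V/def2-TZVP//B3LYP-D3(BJ)/def2-SVP. With that fixed, the barrier in electronic energy above the separated molecules at ωB97M-V/def2-TZVP//B3LYP-D3(BJ)/def2-SVP in the gas phase on path 2, 20.7 kcal/mol, and that on path 1, 20.9 kcal/mol, are about the same. How wide is the gap, exactly? The barrier in electronic energy above the separated molecules at ωB97M-V/def2-TZVP//B3LYP-D3(BJ)/def2-SVP in the gas phase of path 1 and that of path 2 lie 0.2 kcal/mol apart, which counts as about the same. Can a verdict rest on a gap of that size? In the calculation, path 2 and path 1 lie too close to name a winner.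

What remains to compare at the transition states? Begin with the three-atom unit: the two paths are about the same in the charge on C5 and the charge on O6, all at the transition state. The carbons of the former triple bond are where the paths trade partners, and they deserve a separate look. Path 1 joins C5 to C7 and O6 to C1, and the calculation shows a charge of -0.07 e on C7 at the transition state of path 1 beside a charge of 0.02 e on C1. Path 2 joins C5 to C1 and O6 to C7, and the optimised structure has a charge of -0.13 e on C1 at the transition state of path 2 beside a charge of 0.07 e on C7.

And the ends of the two paths? Both products hold S3 and O6 in a five-membered ring, with the oxygen on different carbons. The reaction energy in electronic energy between the separate, relaxed molecules of the two sides at ωB97M-V/def2-TZVP//B3LYP-D3(BJ)/def2-SVP in the gas phase on path 2, -57.7 kcal/mol, is lower than that on path 1, -54.5 kcal/mol.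

A sceptic also puts the barrier question to the method that produced the geometries: the barrier in electronic energy above the separated molecules at B3LYP-D3(BJ)/def2-SVP in the gas phase on path 2, 9.6 kcal/mol, and that on path 1, 10.3 kcal/mol, are about the same.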